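`COC(=O)[CH:4]=[N+:9]=[N-:8].CN(C)[C:5]#[N:7]`

Two bonds have to be made, C4-C5 and N8-N7, in the reaction `COC(=O)[CH:4]=[N+:9]=[N-:8].CN(C)[C:5]#[N:7]>>COC(=O)[C@H:4]1[N:9]=[N:8][N:7]=[C:5]1N(C)C`. As drawn, from left to right, this step is a 1,3-dipolar cycloaddition of a diazo compound to a nitrile. The left side holds two separate molecules. One is methyl diazoacetate: C4 carries one hydrogen and the methyl ester group and is doubly bonded to N9, which is doubly bonded to the terminal N8; N9 bears the formal positive charge and N8 the formal negative charge. The other is dimethylcyanamide, in which C5 is triply bonded to N7 and singly bonded to the nitrogen of the dimethylamino group. The right side holds one molecule with one ring of five atoms, in the sequence C4, N9, N8, N7, C5. The new bond C4-C5 joins the two carbons, and the new bond N8-N7 joins the terminal nitrogen of the diazo unit to the nitrile nitrogen. The drawing shows no bond lost outright: C4-N9 drops to a single bond, and C5-N7 drops to a double bond. N9 and N8 carry no formal charge in the product. C4, with its hydrogen and ester group, is a ring carbon with four different substituents, drawn as a stereocentre. The dimethylamino group stands on C5, next to C4 in the ring. A reaction energy is the difference between the separate, relaxed molecules of the two sides; the energies are electronic, in the gas phase; one set of geometries, optimised at B3LYP-D3(BJ)/def2-SVP, serves both levels. The reaction energy of this step is -16.6 kcal/mol at B3LYP-D3(BJ)/def2-SVP, -10.8 kcal/mol at B3LYP-D3(BJ)/def2-TZVP, a shift of +5.8 kcal/mol. For this class (63 counted steps), the shift has a median of +4.6 kcal/mol, eight of ten from +3.6 kcal/mol to +6.5 kcal/mol; among those counted, this step lies inside that span. For a further step in this class, the estimate of the reaction energy at B3LYP-D3(BJ)/def2-TZVP is the value at B3LYP-D3(BJ)/def2-SVP plus 4.6 kcal/mol, allowing 1.9 kcal/mol (how far that span reaches from its median); what the margin covers is the shift's spread among the counted steps, not the error of either level. Applied to this step, the rule turns -16.6 kcal/mol into -12.0 kcal/mol (plus 4.6 kcal/mol); at B3LYP-D3(BJ)/def2-TZVP the calculation gives -10.8 kcal/mol; the difference, 1.2 kcal/mol, is inside the margin. For steps of this kind the more reliable ωB97M-V/def2-TZVP puts the reaction energy about 8 kcal/mol lower than B3LYP-D3(BJ)/def2-TZVP does, which would make it about -19 kcal/mol for this step.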